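The ring of atoms in which the bonds change has six members at the transition state of `FC(F)(F)[C:4]([CH:5]=[CH2:8])=[CH2:2].N#C[C:3](C#N)=[CH2:1]>>N#C[C:3]1(C#N)[CH2:2][C:4](C(F)(F)F)=[CH:5][CH2:8][CH2:1]1`: C2, C4, C5 and C8 come from one molecule, C1 and C3 from the other. As drawn, from left to right, this step is a Diels-Alder reaction.

Which bonds change as drawn? Two bonds form, C8-C1 and C2-C3. C5-C4 rises to a double bond. C8-C5 drops to a single bond, C4-C2 drops to a single bond, and C1-C3 drops to a single bond. The trifluoromethyl group stays on C4, and both cyano groups stay on C3.

How high is the barrier to this change? What follows is electronic energy at ωB97M-V/def2-TZVP on geometries from B3LYP-D3(BJ)/def2-SVP in the gas phase, with each barrier counted from the separated molecules, wherever nothing else is named. On that footing, the step faces a barrier that comes to 14.9 kcal/mol in electronic energy above the separated molecules at ωB97M-V/def2-TZVP//B3LYP-D3(BJ)/def2-SVP in the gas phase.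

Does that number stay put when the kind of energy changes? With zero-point energy included, the step has a barrier that comes to 16.3 kcal/mol in electronic energy with zero-point energy above the separated molecules at ωB97M-V/def2-TZVP//B3LYP-D3(BJ)/def2-SVP in the gas phase. The enthalpy counterpart is a barrier that comes to 15.8 kcal/mol in enthalpy above the separated molecules at ωB97M-V/def2-TZVP//B3LYP-D3(BJ)/def2-SVP in the gas phase.

The free energy of activation is the difference in Gibbs energy between the transition state and the starting molecules, at a chosen temperature and standard state. The harmonic treatment gives a barrier that comes to 28.4 kcal/mol in free energy (harmonic, 1 atm) above the separated molecules at ωB97M-V/def2-TZVP//B3LYP-D3(BJ)/def2-SVP in the gas phase. Changing the standard state gives a barrier that comes to 26.5 kcal/mol in free energy (harmonic, 1 M) above the separated molecules at ωB97M-V/def2-TZVP//B3LYP-D3(BJ)/def2-SVP in the gas phase. Treating the low modes after Grimme gives a barrier that comes to 29.6 kcal/mol in free energy (low modes after Grimme, 1 atm) above the separated molecules at ωB97M-V/def2-TZVP//B3LYP-D3(BJ)/def2-SVP in the gas phase. That treatment at the other standard state gives a barrier that comes to 27.7 kcal/mol in free energy (low modes after Grimme, 1 M) above the separated molecules at ωB97M-V/def2-TZVP//B3LYP-D3(BJ)/def2-SVP in the gas phase.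

What happens when the geometries stay and the level changes? The barrier in electronic energy above the separated molecules in the gas phase, always with the saddle point and the minima on both sides as optimised at B3LYP-D3(BJ)/def2-SVP, comes to 8.0 kcal/mol at B3LYP-D3(BJ)/def2-SVP, 11.1 kcal/mol at M06-2X/6-31G(d), 7.9 kcal/mol at PBE0-D3(BJ)/def2-TZVP, 14.4 kcal/mol at ωB97X-D/def2-TZVP and 14.9 kcal/mol at ωB97M-V/def2-TZVP. Taking the levels one by one, in electronic energy in the gas phase, the change from B3LYP-D3(BJ)/def2-SVP to M06-2X/6-31G(d)//B3LYP-D3(BJ)/def2-SVP raises the barrier, counted from the separated molecules, by 3.1 kcal/mol. Next, in electronic energy in the gas phase, the change from B3LYP-D3(BJ)/def2-SVP to PBE0-D3(BJ)/def2-TZVP//B3LYP-D3(BJ)/def2-SVP moves the barrier, counted from the separated molecules, by 0.1 kcal/mol: the two values count as about the same. Then, in electronic energy in the gas phase, the change from B3LYP-D3(BJ)/def2-SVP to ωB97X-D/def2-TZVP//B3LYP-D3(BJ)/def2-SVP raises the barrier, counted from the separated molecules, by 6.4 kcal/mol.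

What happens once a continuum surrounds the molecules? Going from the gas phase to a conductor-like polarizable continuum model of toluene at B3LYP-D3(BJ)/def2-SVP, in electronic energy, lowers the barrier, counted from the separated molecules, by 1.4 kcal/mol. With the second model of that solvent, going from the gas phase to the SMD (solvation model based on density) continuum model of toluene at B3LYP-D3(BJ)/def2-SVP, in electronic energy, lowers the barrier, counted from the separated molecules, by 1.5 kcal/mol. For the other solvent, going from the gas phase to a conductor-like polarizable continuum model of acetonitrile at B3LYP-D3(BJ)/def2-SVP, in electronic energy, lowers the barrier, counted from the separated molecules, by 2.6 kcal/mol. Its second model completes the series: going from the gas phase to the SMD (solvation model based on density) continuum model of acetonitrile at B3LYP-D3(BJ)/def2-SVP, in electronic energy, lowers the barrier, counted from the separated molecules, by 3.8 kcal/mol.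

Where does the step lead, once the ring of `N#CC1(C#N)CCC=C(C(F)(F)F)C1` has closed? The step has a reaction energy of -40.4 kcal/mol in electronic energy between the minima at the two ends of the path at B3LYP-D3(BJ)/def2-SVP in the gas phase. It also has a reaction energy of -44.4 kcal/mol in electronic energy between the minima at the two ends of the path at ωB97M-V/def2-TZVP//B3LYP-D3(BJ)/def2-SVP in the gas phase.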